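A: Start with the bonds in `COC(=O)c1c[n:2][c:5]([N:9]=[N+:6]=[N-:3])s1>>COC(=O)c1c[n:2]2[c:5](s1)[n:9][n:6][n:3]2`. N2-N3 forms, and it is the one new bond as drawn. Nothing breaks as drawn.

B: And C5-N9, N6-N3 and N2-C5?

A: Each of those atom pairs stays bonded at both ends of the step.

B: Read me the reactant.

A: A five-membered ring holds sulfur, N2 and C5, and the ester group sits on the ring carbon next to sulfur. C5 carries the azide chain, running N9, N6, N3, and N3 is its open end.

B: So the open end of the chain has to bond to the ring nitrogen N2.

A: Yes. The product as drawn has a second five-membered ring, made of four nitrogens and one carbon.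

B: What do we call the step?

A: As drawn, from left to right, this step is an azide-tetrazole ring closure.

B: Then the questions. How high is the saddle point on the way there? How far does that height move with the level of theory? And where does the path end?

A: Fix the terms for the energies. The level is ωB97M-V/def2-TZVP//B3LYP-D3(BJ)/def2-SVP in the gas phase and the energies are given in electronic energy, unless something else is named; a barrier is counted from the reactant at its lowest located minimum.

B: And the height?

A: The saddle point stands at a barrier of 22.5 kcal/mol in electronic energy above the reactant at its lowest located minimum at ωB97M-V/def2-TZVP//B3LYP-D3(BJ)/def2-SVP in the gas phase.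

B: Same structures, other levels?

A: Keeping the structures of the saddle point and of the minima on both sides as B3LYP-D3(BJ)/def2-SVP gave them, the barrier in electronic energy above the reactant at its lowest located minimum in the gas phase is 24.4 kcal/mol at B3LYP-D3(BJ)/def2-SVP, 23.3 kcal/mol at PBE0-D3(BJ)/def2-TZVP, 25.3 kcal/mol at ωB97X-D/def2-SVP and 22.5 kcal/mol at ωB97M-V/def2-TZVP.

B: Counted against the level that supplied the geometries?

A: In electronic energy in the gas phase, the change from B3LYP-D3(BJ)/def2-SVP to PBE0-D3(BJ)/def2-TZVP//B3LYP-D3(BJ)/def2-SVP lowers the barrier, counted from the reactant at its lowest located minimum, by 1.1 kcal/mol.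

B: And the other shift?

A: In electronic energy in the gas phase, the change from B3LYP-D3(BJ)/def2-SVP to ωB97X-D/def2-SVP//B3LYP-D3(BJ)/def2-SVP moves the barrier, counted from the reactant at its lowest located minimum, by 0.9 kcal/mol, which counts as about the same.

B: Where does the step lead?

A: The step has a reaction energy in electronic energy between the minima at the two ends of the path at ωB97M-V/def2-TZVP//B3LYP-D3(BJ)/def2-SVP in the gas phase that comes to 0.8 kcal/mol.

B: The step also has a reaction energy in electronic energy between the minima at the two ends of the path at B3LYP-D3(BJ)/def2-SVP in the gas phase that comes to 7.6 kcal/mol.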